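Read `C[S@@:9](=[N:1]S(=O)(=O)c1ccoc1)[C:6](C)(C)[CH3:2]>>C[S:9][NH:1]S(=O)(=O)c1ccoc1.C[C:6](C)=[CH2:2]` for the bonds to be made and broken: H2-N1 forms, while H2-C2 and C6-S9 break. As drawn, from left to right, this step is a syn elimination of a sulfilimine over five centres, the nitrogen taking the beta hydrogen, giving an alkene and a sulfenamide.

The left side is one molecule, the sulfilimine `C[S@@:9](=[N:1]S(=O)(=O)c1ccoc1)[C:6](C)(C)[CH3:2]`. Its sulfur, S9, has three partners: a methyl group, the carbon C6, and the nitrogen N1, which is drawn with a double bond to sulfur. The drawing gives S9 a defined configuration. C6 is the centre of a tert-butyl group: besides S9 it holds two methyl groups and the methyl carbon C2, and H2 is one of the hydrogens on C2. N1 holds a sulfonyl group and has no hydrogen on this side. The sulfonyl sulfur carries two oxygens and a furan ring, a five-membered ring with one ring oxygen, joined through a ring carbon that is not next to that oxygen.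

The right side is two molecules. In the sulfenamide `C[S:9][NH:1]S(=O)(=O)c1ccoc1`, S9 has two partners, the methyl group and N1, and the sulfur-nitrogen bond is drawn single. S9 bears no configuration mark here. N1 has three partners: S9, the sulfonyl group and the former H2. The alkene `[CH2:2]=[C:6](C)C` is built from the carbons of the tert-butyl group. C2-C6 rises to a double bond. C2 is a methylene end, and C6 holds the two methyl groups.

Reaction energies are differences between the separate, relaxed molecules of the two sides; the comparison is of electronic energies in the gas phase; one set of geometries, optimised at B3LYP-D3(BJ)/def2-SVP, serves both levels. This step's reaction energy is -10.9 kcal/mol at B3LYP/def2-SVP and -1.1 kcal/mol at B3LYP-D3(BJ)/def2-SVP; that is a shift of +9.8 kcal/mol. In this class, with 95 steps counted, the median shift is +6.2 kcal/mol, with eight of ten between +5.5 kcal/mol and +9.0 kcal/mol; among those counted, this step lies over that span. As to a further step of the class, add 6.2 kcal/mol to the value at B3LYP/def2-SVP, and the result estimates that step's reaction energy at B3LYP-D3(BJ)/def2-SVP, give or take 2.8 kcal/mol (how far that span reaches from its median); the margin is on the shift between the two levels alone, not on how accurate either level is. This step by the rule: -10.9 kcal/mol plus 6.2 kcal/mol comes to -4.7 kcal/mol; the value computed at B3LYP-D3(BJ)/def2-SVP is -1.1 kcal/mol; the two values lie 3.6 kcal/mol apart, outside the margin; the rule aside, 9.8 kcal/mol separates the value at B3LYP/def2-SVP from the value at B3LYP-D3(BJ)/def2-SVP. This step's reaction energy is better taken from ωB97M-V/def2-TZVP, which on the same geometries gives +3.7 kcal/mol. In electronic energy the step is therefore uphill, not downhill.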